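When I look at a ring like this, I start with what hangs on it. The ring in `C[C@H:4]1[CH:3]=[C:2](c2ccc(F)cc2)[CH2:8][C:1](=O)[O:7]1` holds six atoms. C1 is the carbonyl carbon of a cyclic ester, and O7 is the ring oxygen of that ester. O7 is bonded to C4, a stereocentre with a methyl group and one hydrogen on it. C4 is bonded to C3, and C3 shares the ring double bond with C2. C2 carries a fluorophenyl group and is bonded to the methylene carbon C8, which closes the ring at C1.

The change as drawn is `C[C@H:4]1[CH:3]=[C:2](c2ccc(F)cc2)[CH2:8][C:1](=O)[O:7]1>>C/[CH:4]=[CH:3]\[C:2](c1ccc(F)cc1)=[CH2:8].O=[C:1]=[O:7]`. Two bonds break: C8-C1 and C4-O7. C8-C2 rises to a double bond, C3-C4 rises to a double bond, O7-C1 rises to a double bond, and C2-C3 drops to a single bond. The methyl and fluorophenyl groups stay where they are, now on the open chain.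

As drawn, from left to right, this step is a retro-hetero-Diels-Alder loss of carbon dioxide from a 3,6-dihydro-2-pyranone to a diene.

How high is the barrier for this step? Where does the count start? How far does the number move when the method changes, and when a solvent is put around the molecule?

Unless something else is named, an energy here is an electronic energy at ωB97M-V/def2-TZVP on geometries from B3LYP-D3(BJ)/def2-SVP in the gas phase, and a barrier is counted from the reactant at its lowest located minimum. This step has a barrier of 48.4 kcal/mol in electronic energy above the reactant at its lowest located minimum at ωB97M-V/def2-TZVP//B3LYP-D3(BJ)/def2-SVP in the gas phase.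

One molecule goes in, and the count starts from it. The minimum at the end of the path is a starting point of its own. Here the calculation arrives at a barrier of 48.4 kcal/mol in electronic energy above the minimum at the reactant end of the path at ωB97M-V/def2-TZVP//B3LYP-D3(BJ)/def2-SVP in the gas phase.

Now keep the structures as they are and change only the method used for the energy. With the saddle point and the minima on both sides kept as optimised at B3LYP-D3(BJ)/def2-SVP, the barrier in electronic energy above the reactant at its lowest located minimum in the gas phase comes to 41.9 kcal/mol at B3LYP-D3(BJ)/def2-SVP, 38.8 kcal/mol at B3LYP-D3(BJ)/def2-TZVP, 51.9 kcal/mol at M06-2X/6-31G(d), 49.9 kcal/mol at M06-2X/def2-TZVP and 48.4 kcal/mol at ωB97M-V/def2-TZVP. Taking the methods one at a time, set against B3LYP-D3(BJ)/def2-SVP, B3LYP-D3(BJ)/def2-TZVP//B3LYP-D3(BJ)/def2-SVP lowers the barrier, counted from the reactant at its lowest located minimum, by 3.2 kcal/mol, both in electronic energy in the gas phase. Next, set against B3LYP-D3(BJ)/def2-SVP, M06-2X/6-31G(d)//B3LYP-D3(BJ)/def2-SVP raises the barrier, counted from the reactant at its lowest located minimum, by 10.0 kcal/mol, both in electronic energy in the gas phase. Then, set against B3LYP-D3(BJ)/def2-SVP, M06-2X/def2-TZVP//B3LYP-D3(BJ)/def2-SVP raises the barrier, counted from the reactant at its lowest located minimum, by 7.9 kcal/mol, both in electronic energy in the gas phase.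

Last come the solvents, two of them, each with two continuum models. Going from the gas phase to a conductor-like polarizable continuum model of toluene at B3LYP-D3(BJ)/def2-SVP, in electronic energy, lowers the barrier, counted from the reactant at its lowest located minimum, by 1.8 kcal/mol, and going from the gas phase to the SMD (solvation model based on density) continuum model of toluene at B3LYP-D3(BJ)/def2-SVP, in electronic energy, lowers the barrier, counted from the reactant at its lowest located minimum, by 1.2 kcal/mol. For the second solvent, going from the gas phase to a conductor-like polarizable continuum model of acetonitrile at B3LYP-D3(BJ)/def2-SVP, in electronic energy, lowers the barrier, counted from the reactant at its lowest located minimum, by 3.6 kcal/mol, and going from the gas phase to the SMD (solvation model based on density) continuum model of acetonitrile at B3LYP-D3(BJ)/def2-SVP, in electronic energy, lowers the barrier, counted from the reactant at its lowest located minimum, by 2.7 kcal/mol.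

Where does the step lead? The products are `C=C(/C=C\C)c1ccc(F)cc1` and `O=C=O`. The step shows a reaction energy of 1.7 kcal/mol in electronic energy between the minima at the two ends of the path at ωB97M-V/def2-TZVP//B3LYP-D3(BJ)/def2-SVP in the gas phase. The calculation finds a reaction energy of 1.0 kcal/mol in electronic energy between the minima at the two ends of the path at B3LYP-D3(BJ)/def2-SVP in the gas phase.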